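What can be read off the drawings before any number is asked for? One reactant is `O/[N:4]=[N:7]\[CH3:9]`. Its N7 carries the methyl carbon C9 and is doubly bonded to N4, and N4 bears a hydroxyl group. The other reactant is `C[CH:3]=[CH2:8]`, in which C3 carries a methyl group and C8 is the methylene end. The product is `[H]/[O+]=[N:4]/[N:7]([CH:3](C)[CH3:8])[CH2-:9]`. Two bonds form, H9-C8 and N7-C3, and one bond breaks, C9-H9. As drawn, C3-C8 and N4-N7 drop to single bonds, the bond from the oxygen to N4 rises to a double bond, the oxygen carries a positive formal charge, and C9 carries a negative one. Five of the six named atoms form the ring of the transition state, and a bond that changes lies outside that ring.

What would one expect from these drawings alone? The forecaster reasoned that a charge-separated product should lie high, and that the climb toward it should therefore be high as well. It mistook the lone pair on N7 for the only nucleophilic site, though N4 and the oxygen carry lone pairs too, and reasoned from this that the bond from N7 to C3 should begin to form first. The forecaster thought that the methyl group on C3 would make that carbon more willing to take the nitrogen. The forecaster argued that C8 could not carry the developing imbalance comfortably, so H9 would leave C9 for C8 in a second phase. The path was therefore expected to hide two stages under a single barrier. Because the hydrogen shift should finish only near the product, the forecaster concluded that the transition state would be late.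

Two conventions have to be fixed before a number means anything. On energies: unless something else is named, an energy here is an electronic energy at B3LYP-D3(BJ)/def2-SVP in the gas phase, and a barrier is counted from the complex of the two partners. On bonding: the bond orders are of Wiberg's kind, in the IAO basis.

Where do the three bonds that form or break stand at the reactant end of the path? There the thing to look at is the distance of H9 from C8 and of N7 from C3: at 2% of the stretch of the path in which the bonds change the electronic energy at B3LYP-D3(BJ)/def2-SVP in the gas phase is 18.7 kcal/mol above the complex of the two partners, with H9-C8 at 2.14 Å (bond order 0.03), N7-C3 at 2.27 Å (0.08), C9-H9 at 1.11 Å (0.91).

How high is the top? The path's own summit corresponds to a barrier of 48.5 kcal/mol in electronic energy above the complex of the two partners at B3LYP-D3(BJ)/def2-SVP in the gas phase. A second method on the same geometry yields a barrier of 58.5 kcal/mol in electronic energy above the complex of the two partners at ωB97M-V/def2-TZVP//B3LYP-D3(BJ)/def2-SVP in the gas phase. On the height, the blind forecast of 50.0 kcal/mol for the barrier in electronic energy above the complex of the two partners at B3LYP-D3(BJ)/def2-SVP in the gas phase came out 1.5 kcal/mol too high, which counts as a hit.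

Where on the path does that summit lie? The transition state lies at 42% of the stretch of the path in which the bonds change. As to its position, the blind forecast that the transition state would be late does not hold: judged by how far the bond changes have come, the transition state is central.

What remains to be looked at beyond the summit? The hydrogen's two bonds and the nitrogen-carbon distance are again the things to check: at 75% of the stretch of the path in which the bonds change the electronic energy at B3LYP-D3(BJ)/def2-SVP in the gas phase is 34.2 kcal/mol above the complex of the two partners, with H9-C8 at 1.11 Å (bond order 0.87), N7-C3 at 1.91 Å (0.65), C9-H9 at 2.02 Å (0.06).

How do the two bonds of the migrating hydrogen relate? In the calculation, along the path C9-H9 and H9-C8 change together. Concerning the sequence of the two new bonds, the blind forecast that N7-C3 would change before H9-C8 along the path meets numbers that point both ways: the bond orders put N7-C3 slightly ahead at the reactant end and H9-C8 ahead beyond the summit, but neither bond leads by enough on every measure for a firm call. The forecast that the path would run in two stages does not hold: the path runs in one stage.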